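The benzyl member is `O=[S@@:4]1[CH2:8][CH:9]=[CH:6][C@H:7](Cc2ccccc2)[O:3]1>>O=[S:4]=[O:3].c1ccc(C/[CH:7]=[CH:6]/[CH:9]=[CH2:8])cc1`, and the 3-nitrophenyl member is `O=[N+]([O-])c1cccc([C@H:7]2[CH:6]=[CH:9][CH2:8][S@@:4](=O)[O:3]2)c1>>O=[N+]([O-])c1cccc(/[CH:7]=[CH:6]/[CH:9]=[CH2:8])c1.O=[S:4]=[O:3]`.

Each of the two reactions drawn here, read from left to right, is a retro-hetero-Diels-Alder loss of sulfur dioxide from a sultine to a diene.

Both members share the same ring and the same atom labels. In each, the ring holds six atoms in the order S4, C8, C9, C6, C7, O3. S4 also carries an oxygen outside the ring, double-bonded to it, and that oxygen stays on sulfur. C8 is a methylene group between S4 and C9, C9 and C6 share the ring's carbon-carbon double bond, and C7 bears a hydrogen, the varied group and O3. In both reactions two bonds break, C8-S4 and C7-O3, and the ring comes apart into two molecules. In the same step, C8-C9 rises to a double bond, C6-C7 rises to a double bond, C9-C6 drops to a single bond, and O3-S4 rises to a double bond.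

The one change between the members is the group on C7, an atom that loses a bond in the reaction. In the benzyl member that group is a methylene carrying a phenyl ring. In the 3-nitrophenyl member a benzene ring is bonded directly to C7, with the nitro group at the meta position of that ring. Each reaction gives sulfur dioxide, made of S4, O3 and the oxygen outside the ring, and an open-chain diene running C8, C9, C6, C7, with the group still on C7 and the C6-C7 double bond drawn trans.

For either member a barrier is the height above the reactant at its lowest located minimum; every barrier below is an electronic energy in the gas phase; both levels are asked on one set of geometries, optimised at B3LYP-D3(BJ)/def2-SVP; two barriers that lie 1.0 kcal/mol or less apart count as too close to call.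

For the benzyl member the barrier at B3LYP/def2-SVP is 18.5 kcal/mol, for the 3-nitrophenyl member it is 17.2 kcal/mol; the gap is 1.3 kcal/mol, and the lower barrier is the 3-nitrophenyl member's.

At B3LYP-D3(BJ)/def2-SVP the calculation gives 17.9 kcal/mol for the benzyl member and 17.2 kcal/mol for the 3-nitrophenyl member; at 0.7 kcal/mol apart the two are too close to call.

The benzyl member's barrier moves by -0.6 kcal/mol from B3LYP/def2-SVP to B3LYP-D3(BJ)/def2-SVP, the 3-nitrophenyl member's by 0.0 kcal/mol; taken as the 3-nitrophenyl member's barrier less the benzyl member's, the gap is -1.3 kcal/mol at B3LYP/def2-SVP and -0.7 kcal/mol at B3LYP-D3(BJ)/def2-SVP, a move of 0.6 kcal/mol.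

Over 240 counted pairs, made of 221 reactions of this class, a gap moves by 0.2 kcal/mol in the median where a barrier moves by 0.4 kcal/mol (sizes alone), and by 0.6 kcal/mol or less in eight pairs of ten; of the 113 pairs whose gap is called at B3LYP/def2-SVP, the order is kept at B3LYP-D3(BJ)/def2-SVP by 105, turned round by none and too close to call for 8; this pair is among those counted.

With a further pair of the class in view, the gap at B3LYP/def2-SVP stands for the gap at B3LYP-D3(BJ)/def2-SVP, give or take 0.6 kcal/mol in eight cases of ten; the barriers themselves move at least twice as far: 0.4 kcal/mol in the median against 0.2 kcal/mol; none of these numbers says how accurate either level is.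

For this pair the gap's move is 0.6 kcal/mol: within the 0.6 kcal/mol of eight in ten; and the order that is called at B3LYP/def2-SVP cannot be called at B3LYP-D3(BJ)/def2-SVP.

How often such an estimate holds was counted on some computed cases of the class; for further cases it may hold less often.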